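Faced with `C[C:6](C)=[CH:7][C:3](O)=[C:5]=O.[CH2:2]=[CH2:4]>>C[C:6]1(C)[CH2:4][CH2:2][C:5](=O)[C:3](O)=[CH:7]1`, the forecaster thought of a cycloaddition between a four-atom chain and a two-atom unit. Partner A is `[CH2:2]=[CH2:4]`, which bears C2 and C4, and partner B is `C[C:6](C)=[CH:7][C:3](O)=[C:5]=O`, which bears C3, C5, C6 and C7. The drawn structures require two new bonds, C6-C4 and C2-C5, which close a six-membered ring. C4-C2, C3-C5 and C6-C7 drop to single bonds, and C3-C7 rises to a double bond. C6 carries two methyl groups, C3 carries the hydroxyl group, and C5 is the cumulated carbon bonded to oxygen. In the product, C5 is a ring carbonyl carbon and C3 keeps its hydroxyl group.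

The forecaster pictured C5 as strongly electrophilic, with an empty orbital that ethylene could reach. It reasoned that C2-C5 should therefore be fairly advanced at the transition state. A quaternary carbon at C6 was thought to be costly to make, and C6 was thought to be electron rich. The C6-C4 bond should therefore stay long. Averaging the two bonds, the forecaster judged the transition state to be central. On the height of the climb, the forecaster reasoned that ethylene brought no activation and that the methyl groups on C6 would cost something. It reasoned that ketenes were inherently reactive and that the conjugated enol framework was preorganized. It expected a barrier somewhat below that of a plain diene with ethylene.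

In the calculation, the path runs in one stage. The optimised saddle point has C6-C4 measuring 2.39 Å at the transition state. The forecast of 2.50 Å for C6-C4 is 0.11 Å longer than the calculated value and counts as a hit. For the second new bond, the same structure has C2-C5 measuring 2.22 Å. The forecast of 2.05 Å for C2-C5 is 0.17 Å shorter than the calculated value. The product end of the path then has C6-C4 measuring 1.54 Å at the product end of the path and C2-C5 measuring 1.52 Å.

Distances alone leave open how much bonding has developed at the saddle point. Bond orders are Wiberg bond orders in the IAO basis and charges are IAO charges, at B3LYP-D3(BJ)/def2-SVP. Here the bond order of C6-C4 at the transition state, 0.26, and that of C2-C5, 0.31, are about the same, and the pair comes with a synchronicity of 0.92 at the transition state. Three other bonds carry a bond order of 1.60 for C4-C2 at the transition state, a bond order of 1.28 for C3-C5 and a bond order of 1.48 for C6-C7. The link C3-C7, drawn single in partner B, carries a bond order of 1.34 for C3-C7. C6-C4 has covered 27% of the way to its product bond order, and C2-C5 has covered 32% of the way to its product bond order. Across the pair, on average the two forming bonds stand at 29% of their change in bond order. The blind forecast that the transition state would be central does not hold: the saddle point is early.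

The frontier orbitals come next. Partner B brings the HOMO of partner B at -5.5 eV at B3LYP-D3(BJ)/def2-SVP and the LUMO of partner B at -1.5 eV at B3LYP-D3(BJ)/def2-SVP, while partner A brings the HOMO of partner A at -7.5 eV at B3LYP-D3(BJ)/def2-SVP and the LUMO of partner A at 0.1 eV at B3LYP-D3(BJ)/def2-SVP. Between the two molecules, the gap from the HOMO of partner B to the LUMO of partner A at B3LYP-D3(BJ)/def2-SVP, 5.7 eV, is smaller than the gap from the HOMO of partner A to the LUMO of partner B at B3LYP-D3(BJ)/def2-SVP, 6.0 eV. The flow of electrons at the saddle point is this: partner B has given up 0.05 e of charge at the transition state, and partner A has taken up 0.05 e of charge at the transition state.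

Turning to energies, unless something else is named, an energy here is an electronic energy at ωB97M-V/def2-TZVP on geometries from B3LYP-D3(BJ)/def2-SVP in the gas phase, and a barrier is counted from the complex of the two partners. For the cost of reshaping the two molecules, the electronic distortion energy of partner B at B3LYP-D3(BJ)/def2-SVP in the gas phase, 19.2 kcal/mol, is larger than that of partner A, 5.9 kcal/mol. Set against this stands an electronic interaction energy of -11.3 kcal/mol between the two distorted partners at the transition state at B3LYP-D3(BJ)/def2-SVP in the gas phase. The step as a whole comes with a -61.0 kcal/mol reaction energy in electronic energy between the minima at the two ends of the path at ωB97M-V/def2-TZVP//B3LYP-D3(BJ)/def2-SVP in the gas phase. For the climb itself, with the saddle point and the minima on both sides kept as optimised at B3LYP-D3(BJ)/def2-SVP, the barrier in electronic energy above the complex of the two partners in the gas phase comes to 16.0 kcal/mol at B3LYP-D3(BJ)/def2-SVP, 21.5 kcal/mol at M06-2X/def2-TZVP and 22.6 kcal/mol at ωB97M-V/def2-TZVP. The blind forecast of 21.0 kcal/mol for the barrier in electronic energy above the complex of the two partners at ωB97M-V/def2-TZVP//B3LYP-D3(BJ)/def2-SVP in the gas phase lies 1.6 kcal/mol under the calculated value and counts as a hit.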